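Exam task: follow the step `C[CH:8]=[N+:2]=[N-:1].CS[C:3](C)=[CH2:6]>>CS[C@:3]1(C)[N:1]=[N:2][C@H:8](C)[CH2:6]1` from its two reactants to its product, and state where the transition state lies and how high the barrier is.

Two bonds have to be made: C8-C6 forms between the diazo carbon and the methylene end of the alkene, and N1-C3 forms between the terminal nitrogen and the alkene carbon that bears the sulfur. What is given up lies in the double bonds: C8-N2 drops to a single bond, and C6-C3 drops to a single bond. The step drawn here, read from left to right, is a 1,3-dipolar cycloaddition of a diazo compound to an alkene.

The structures show what each atom brings. In `C[CH:8]=[N+:2]=[N-:1]`, C8 carries a methyl group and one hydrogen and is double-bonded to N2, which bears the formal positive charge; N1, at the end of the chain, bears the formal negative charge. In `[CH2:6]=[C:3](C)SC`, C3 carries a methyl group and a methylthio group, and C6 is a methylene end. Every atom of both partners stays in `CS[C@@:3]1(C)[CH2:6][C@@H:8](C)[N:2]=[N:1]1`. That molecule holds a five-membered ring, which runs through C3, N1, N2, C8 and C6 and closes back to C3. Both C3 and C8 keep their methyl groups, C3 keeps its sulfur, and N1 and N2 are joined by a double bond as drawn.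

Now the path. Energies are given in electronic energy at B3LYP-D3(BJ)/def2-SVP in the gas phase and a barrier is counted from the complex of the two partners, unless something else is named. The charges are IAO charges and the bond orders are of Wiberg's kind, in the IAO basis.

C8-C6 and N1-C3 are the bonds to watch on the way up. The point at 25% of the stretch of the path in which the bonds change has an electronic energy at B3LYP-D3(BJ)/def2-SVP in the gas phase of 15.5 kcal/mol above the complex of the two partners, with 2.33 Å for C8-C6 (bond order 0.22), 2.47 Å for N1-C3 (0.16).

Where does the transition state lie? The transition state comes at 34% of the stretch of the path in which the bonds change.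

How much of their change in bond order have the forming bonds made at the transition state? The two forming bonds have made 31% of their change in bond order at the transition state, on average: by that measure (under 40% early, over 60% late) it is early; where it lies on the way, in per cent of the stretch, is another measure.

How high does the transition state stand? The climb comes out as a barrier of 16.8 kcal/mol above the complex of the two partners, in electronic energy at B3LYP-D3(BJ)/def2-SVP in the gas phase. The same geometry carries a barrier of 18.3 kcal/mol above the complex of the two partners, in electronic energy at ωB97M-V/def2-TZVP//B3LYP-D3(BJ)/def2-SVP in the gas phase. The path has a single stage.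

Beyond the saddle point, C8-C6 and N1-C3 are again the bonds to read. The point at 98% of the stretch of the path in which the bonds change has an electronic energy at B3LYP-D3(BJ)/def2-SVP in the gas phase of 23.7 kcal/mol below the complex of the two partners, with 1.56 Å for C8-C6 (bond order 0.97), 1.67 Å for N1-C3 (0.86). The point at 98% of that stretch is not the path's end: its energy stands 6.2 kcal/mol above the minimum at the product end of the path. The whole step has a reaction energy of -29.9 kcal/mol between the minima at the two ends of the path, in electronic energy at B3LYP-D3(BJ)/def2-SVP in the gas phase. B3LYP-D3(BJ)/def2-SVP puts this step's reaction energy too high: on the same geometries ωB97M-V/def2-TZVP gives -37.8 kcal/mol.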